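`Clc1ccc(cc1)-c1cn2c(nnc2[c:5](c1)[NH:2][C:1]([c:3]1ccc(F)cc1)=[O:6])C`

A: A triazole ring, five-membered and carrying a methyl group, is fused to a six-membered ring through a shared nitrogen and a shared carbon. The six-membered ring holds a chlorophenyl ring and, at C5, the amide nitrogen N2, which also carries H2 and the carbonyl carbon C1. C1 holds O6 and, through C3, a fluorophenyl ring. Here is the drawing: `Clc1ccc(cc1)-c1cn2c(nnc2[c:5](c1)[NH:2][C:1]([c:3]1ccc(F)cc1)=[O:6])C`

B: Which bond turns?

A: C1-N2, which joins the carbonyl carbon to the nitrogen on the fused ring system. What happens here is a turn about the carbon-nitrogen bond of an N-aryl amide.

B: Where do the figures come from?

A: The neural network potential OrbMol v2 provided energies and coordinates.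

B: The forecaster reasoned that turning about C1-N2 had to break the donation of the nitrogen lone pair into the carbonyl. With H2 beside O6, the start looked like the less favoured cis-like form, its heteroaryl group on C5 crowding the fluorophenyl ring on C1. The forecaster judged that the end form, with C5 beside O6, relieved that crowding, allowed conjugation with both rings and let N2-H2 reach a neighbouring ring nitrogen in a weak hydrogen-bond contact, which made the step clearly downhill. The forecaster also thought the barrier from the strained start would stay moderate, as the aryl group on nitrogen, the electron-poor fused ring and the fluorophenyl group all weakened the double-bond character. At the saddle point, the forecaster pictured nitrogen going pyramidal, resonance lost and C1-N2 stretched.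

A: The scale is gas-phase electronic energy, from the first minimum, unless said otherwise.

B: The path crosses a saddle point 9.4 kcal/mol above the start in electronic energy, and it carries a barrier of 9.0 kcal/mol in free energy at 298 K, Grimme's treatment of low modes.

A: The path was followed from a single initial conformer. The guess of 12.5 kcal/mol for the barrier in electronic energy ended up 3.1 kcal/mol too high.

B: How do the two ends compare?

A: The end lies 5.1 kcal/mol below the start in electronic energy. In free energy at 298 K, the end minus the start is -5.0 kcal/mol. On the end minus the start in electronic energy the forecaster offered -5.5 kcal/mol, which is 0.4 kcal/mol too low. The profile also gives 14.5 kcal/mol in electronic energy for the reverse step.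

B: What happens around O6?

A: The side of O6 is held by H2 in the form it leaves and by C5 in the form it reaches. The torsion O6-C1-N2-H2 goes from about 15° through 74° in the transition state to about 175°. The dihedral angle O6-C1-N2-C5 reads -66° at the saddle point, against about -160° in the form it leaves and about -5° in the form it reaches. At the saddle point both groups on N2 lean toward O6, one on each face of the carbonyl plane.

B: And at the axis?

A: C1-N2 measures 1.44 Å at the transition state, against 1.38 Å in the form it leaves and 1.37 Å in the form it reaches. On the axis at the saddle point the forecaster said 1.45 Å, which is 0.01 Å too long. The angle sum at N2 reads about 350° at the saddle point, against 360° in the form it leaves and 360° in the form it reaches. Only one of the two ways over the top was calculated.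

B: What else moves?

A: A turn about C1-C3 comes with the motion. C1-C3 goes from 1.50 Å in the form it leaves to 1.48 Å in the transition state and to 1.50 Å in the form it reaches. C1-O6 goes from 1.21 Å in the form it leaves to 1.20 Å in the transition state and to 1.22 Å in the form it reaches. The potential imitates ωB97M-V with def2-TZVPD.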